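What becomes of this open-chain ketene when the two ends of its chain are joined?

Start with what sits at those two ends in the drawing: `CC(C)/[CH:7]=[CH:3]/[CH:5]=[CH:9]\[CH:4]=[C:2]=O>>CC(C)[C@@H:7]1[CH:3]=[CH:5][CH:9]=[CH:4][C:2]1=O`. The step drawn here, read from left to right, is a six-electron ring closure of a dienylketene to a cyclohexa-2,4-dienone.

At one end of the chain, C2 is the ketene carbon and carries the oxygen. At the other end, C7 carries an isopropyl group and one hydrogen. The left side is a single open molecule whose chain of six carbons runs C7, C3, C5, C9, C4, C2. Its carbon-carbon double bonds are C7-C3, C9-C5 and C2-C4. The isopropyl group and C5 are drawn trans across C7-C3, and C3 and C4 are drawn cis across C9-C5.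

The right side is again a single molecule, a six-membered ring ketone. C2-C7 forms and closes the ring; it is the one new bond, and no pair of bonded atoms comes apart. C7-C3, C9-C5 and C2-C4 each drop to a single bond, while C5-C3 and C4-C9 each rise to a double bond. C2 is now the ketone carbon of the ring. C7 is now a ring carbon beside it, drawn as a stereocentre with one defined configuration, and the isopropyl group stands on it.

Throughout this class one molecule becomes another; the two reaction energies told here are taken between the reactant and the product, each at its lowest located minimum, as the product side's energy less the reactant side's; energies, geometries and harmonic frequencies alike come from B3LYP-D3(BJ)/def2-SVP, gas phase; 298.15 K, every species an ideal gas at 1 atm. The electronic reaction energy of this step, -23.6 kcal/mol, becomes -19.4 kcal/mol in free energy: the correction amounts to +4.2 kcal/mol. Of this correction +1.3 kcal/mol is zero-point energy and thermal enthalpy and +2.9 kcal/mol the entropy term. Over all 14,077 computed steps in which one molecule becomes another, whatever their class, none larger than 26 non-hydrogen atoms, the middle one of the corrections is 0.0 kcal/mol; four in five stay between -1.7 kcal/mol and +2.8 kcal/mol; for a step whose class is not counted, that gives: the electronic reaction energy as it stands, margin 2.8 kcal/mol. Among 127 counted steps of this class the median correction is +3.4 kcal/mol; +2.6 kcal/mol to +4.3 kcal/mol holds four in five; the step told here stands inside that range. To estimate the reaction energy in free energy of a further step of this class, add 3.4 kcal/mol to its electronic reaction energy and allow 0.9 kcal/mol (how far that range reaches from its median); the two margins come from how far the corrections scatter; the error of the level itself is in neither. This step by the coarser rule: -23.6 kcal/mol unchanged, against -19.4 kcal/mol from the calculation, a gap of 4.2 kcal/mol, outside that rule's margin of 2.8 kcal/mol. The class's rule on this step: -23.6 kcal/mol plus 3.4 kcal/mol gives -20.2 kcal/mol, 0.8 kcal/mol from the computed -19.4 kcal/mol, inside the class's margin of 0.9 kcal/mol; the nearer estimate is the class's.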